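The forecaster's first thought on seeing `C=[CH:2][O:3]O` next to `N[CH:6]=[O:9]` was that the four reacting atoms should close a small ring at the transition state. Let us put the drawing on the whiteboard and check what the structures themselves tell us. In the reactants, C2 is the vinyl carbon that carries O3, and O3 carries a hydroxyl group. In the amide, C6 holds the amino group and is doubly bonded to O9. In the product `C=[CH:2][O:9][CH:6](N)[O:3]O`, O9 sits between C2 and C6, and O3 is now attached to C6. So C6-O3 forms, O9-C2 forms, C2-O3 breaks, and C6-O9 drops to a single bond. The atoms C2, O3, C6 and O9 make a ring of four.

Now the reasoning toward a barrier. The forecaster reasoned that a four-centre exchange of this kind would be orbitally awkward and should carry a high barrier. It reasoned that the amino group would make O9 a better nucleophile toward C2, and that the same donation would stabilise the reactant amide and would have to be given up as C6 becomes tetrahedral. The forecaster judged that the vinyl group's conjugation with oxygen should cancel between the two sides. It thought that the hydroxyl group on O3 would weaken C2-O3 somewhat. On the geometry, the forecaster expected the four partial bonds to be roughly balanced. It expected C2-O3 to be clearly stretched and C6-O3 to remain long at the saddle point. The forecaster concluded that the transition state should sit centrally.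

We turn to the geometry that the calculation gives for the saddle point, which shows C6-O3 at 1.90 Å and O9-C2 at 1.73 Å and C2-O3 at 1.80 Å at the transition state. For the two new bonds of the ring, O9-C2 at the transition state, 1.73 Å, is shorter than C6-O3, 1.90 Å.

Lengths alone do not tell us what share of its change each bond has made, and for that we need bond orders. A word on what these are: the charges are IAO charges and the bond orders are of Wiberg's kind, in the IAO basis, at B3LYP-D3(BJ)/def2-SVP on the data set's geometries. At C2, where one oxygen replaces the other, the calculation gives O9-C2 with a bond order of 0.54 at the transition state and C2-O3 with a bond order of 0.49. At C6 it gives C6-O3 with a bond order of 0.36 and C6-O9 with a bond order of 1.24. On how far each has come: C6-O3 has made 38% of its change in bond order, and O9-C2 has made 52% of its change in bond order. For the breaking bond, C2-O3 has made 53% of its change in bond order. On the pair at C2: at the transition state, C2-O3 and O9-C2 are about equally far along. For the ring as a whole, on average the three forming and breaking bonds stand at 48% of their change in bond order at the transition state, and the calculation gives a synchronicity of 0.90 at the transition state.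

How high does this ring of four sit? Here we need a convention for the energies: what follows is electronic energy at B3LYP-D3/TZVP in the gas phase wherever nothing else is named, with each barrier counted from the separate reactants, each as the data set optimised it on its own. The energies are the RGD1 data set's own, at B3LYP-D3/TZVP; the set assigned the saddle point to this reaction with a trained classifier and reports no path followed from it at a DFT level; bond orders and charges are ours, at B3LYP-D3(BJ)/def2-SVP on the data set's geometries. For the forward direction the calculation gives a barrier of 63.2 kcal/mol in electronic energy at B3LYP-D3/TZVP in the gas phase (above the separate reactants, each as the data set optimised it on its own). Between the two sides it gives a reaction energy of 5.2 kcal/mol in electronic energy at B3LYP-D3/TZVP in the gas phase (between the molecules of the two sides, each as the data set optimised it on its own). For the way back it gives a reverse barrier of 58.0 kcal/mol in electronic energy at B3LYP-D3/TZVP in the gas phase (above the product as the data set optimised it on its own).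

That leaves us the guesses, one by one. On the height: the blind forecast of 45.0 kcal/mol for the barrier in electronic energy at B3LYP-D3/TZVP in the gas phase (above the separate reactants, each as the data set optimised it on its own) came out 18.2 kcal/mol too low. On the new bond at C6: the blind forecast of 1.90 Å for C6-O3 at the transition state came out exactly right, which counts as a hit. On the breaking bond at C2: the forecast of 2.00 Å for C2-O3 came out 0.20 Å too long. On where the saddle point stands between the two sides: the blind forecast that the transition state would be central holds: the transition state is central.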